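Notes to self, starting at the reactant end, where every bond is still as drawn. One partner is `COC(=O)C[N+:6](=[CH2:5])[O-:7]`. Its N6 carries a formal positive charge and is double-bonded to the methylene carbon C5; O7 sits on N6 with a formal negative charge; the remaining arm on N6 is a methylene group leading to a methyl ester. The other partner is `N#C[C:3](C#N)=[CH2:1]`, an alkene in which C3 bears both cyano groups and C1 is a plain methylene end.

The product is `COC(=O)C[N:6]1[CH2:5][C:3](C#N)(C#N)[CH2:1][O:7]1`. Reading round its ring: N6, C5, C3, C1, O7 and back to N6, so a five-membered ring has closed. Two bonds form. C5-C3 forms, carbon to carbon. O7-C1 forms, oxygen to the methylene end of the alkene. In the drawings C5-N6 drops to a single bond, and C3-C1 drops to a single bond too. The ester arm and the cyano groups are drawn unchanged on both sides.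

Questions to carry along the path. How high is the climb? Where on the path does the top lie? Do the two new bonds change together or one after the other? How do the atoms stand at a given point between the two ends?

Two conventions to pin down so that I can still read this later. On bond orders: bond orders are Wiberg bond orders in the IAO basis. On energies: what follows is electronic energy at B3LYP-D3(BJ)/def2-SVP in the gas phase wherever nothing else is named, with each barrier counted from the complex of the two partners.

Now walk from the reactant side. The things to watch are the two gaps that have to close, carbon to carbon and oxygen to carbon, each with its bond order beside its length. 23% into the stretch of the path in which the bonds change, the electronic energy at B3LYP-D3(BJ)/def2-SVP in the gas phase stands at 3.8 kcal/mol above the complex of the two partners; C5-C3 is 2.65 Å long (bond order 0.10), O7-C1 is 2.02 Å long (0.32).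

Next stop is further toward the ring. Look at the same two contacts again, and read the energy against the barrier given further down. 50% into that stretch the energy stands at 6.2 kcal/mol; C5-C3 is 2.41 Å long (bond order 0.27), O7-C1 is 1.69 Å long (0.66).

Where is the top, then? On position, the transition state comes at 44% of the stretch of the path in which the bonds change.

And the height of the climb? For this step the calculation gives a barrier in electronic energy above the complex of the two partners at B3LYP-D3(BJ)/def2-SVP in the gas phase that comes to 6.5 kcal/mol. Single points on the same geometries give a barrier in electronic energy above the complex of the two partners at ωB97M-V/def2-TZVP//B3LYP-D3(BJ)/def2-SVP in the gas phase that comes to 6.4 kcal/mol.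

That leaves the question of sequence for the two ring-closing bonds. On this the computed path is clear: along the path O7-C1 changes before C5-C3.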